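Make and break, from the drawing `[SiH3:8][CH2:7][CH2:3][F:2]>>[SiH3:8][F:2].[CH2:7]=[CH2:3]`: Si8-F2 is new on the product side, Si8-C7 and C3-F2 are gone. The step drawn here, read from left to right, is a four-centre beta-elimination of a 2-substituted ethylsilane. The one reactant, `[F:2][CH2:3][CH2:7][SiH3:8]`, is a chain of four heavy atoms in the order Si8, C7, C3, F2, with silicon and fluorine on neighbouring carbons. Its two ends are the atoms that end up bonded to each other. The product side holds two molecules: `[F:2][SiH3:8]` is fluorosilane, built from Si8 and F2, and `[CH2:7]=[CH2:3]` is ethene, built from C7 and C3. C7-C3 rises to a double bond, which takes the place of the bond each carbon had to silicon or fluorine. At Si8, a bond to carbon is exchanged for one to fluorine. Si8 bears three hydrogens, and C7 and C3 bear two each. All atoms are neutral as drawn, on both sides. Both reaction energies are differences between the separate, relaxed molecules of the two sides, product side less reactant side; in this class one molecule becomes two; the level is B3LYP-D3(BJ)/def2-SVP in the gas phase, for geometries and harmonic frequencies too; free energies are for ideal gases at 298.15 K, each species at 1 atm. In electronic energy the reaction energy is -7.3 kcal/mol, in free energy -19.6 kcal/mol: this step's correction comes to -12.3 kcal/mol. By itself the entropy term is -10.0 kcal/mol: each of the two products has translation and rotation of its own, where the one reactant had a single share; the remaining -2.3 kcal/mol of the correction comes from zero-point energy and thermal enthalpy. Taking every class together, over 8,144 computed steps in which one molecule becomes two, none larger than 24 non-hydrogen atoms, the median of the corrections is -15.1 kcal/mol and four in five fall between -17.1 kcal/mol and -13.3 kcal/mol; for a step whose class is not counted, that gives: electronic reaction energy less 15.1 kcal/mol, margin 2.0 kcal/mol. The margin is too narrow for some kinds of splitting, though, which take off about 18 kcal/mol. Narrowed to this class (158 counted steps) the median correction is -13.3 kcal/mol and four in five fall between -14.4 kcal/mol and -12.7 kcal/mol; this step lies over that range. With the class known, take 13.3 kcal/mol off a further step's electronic reaction energy to get the one in free energy, with a margin of 1.1 kcal/mol, as far as that range reaches from the median; a margin here is on the correction alone, not on the reaction energy's own accuracy. Worked on this step, the rule by the count of molecules gives -22.4 kcal/mol; computed: -19.6 kcal/mol; 2.8 kcal/mol apart, outside the count's margin of 2.0 kcal/mol. The class's rule, worked likewise: -7.3 kcal/mol less 13.3 kcal/mol gives -20.6 kcal/mol, 1.0 kcal/mol from the computed -19.6 kcal/mol, inside the class's margin of 1.1 kcal/mol; here the class's rule comes nearer; a step beyond the end of the class's range that lies nearer the median can still lie inside the class's margin, which is that range's longer side.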